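`C=[C:5]=[C:2](C=O)[CH2:8][C:4](C)=O>>C=[C:5]([C:4](C)=O)[C:2](C=O)=[CH2:8]` Drawn on the reactant side is an allene whose inner end bears a formyl group and a methylene group, and the methylene group bears an acetyl group. Drawn on the product side is a diene with the acetyl group on the former central allene carbon. C4-C5 forms and C4-C8 breaks. Is it the central carbon of the allene whose charge changes most on the way to the transition state?

Atom by atom, the IAO charge, at B3LYP-D3(BJ)/def2-SVP, in e at the reactant end of the path, then at the transition state, then at the product end: C4 0.39, 0.40, 0.37; C8 -0.30, -0.36, -0.23; C2 -0.08, 0.01, -0.04; C5 0.05, -0.08, -0.04. In the calculation, among the labelled atoms C5 has become more negative by 0.13 e on the way to the transition state, more than any other. C5 is the central allene carbon of the drawing, flanked by the terminal methylene end and by the carbon that bears the formyl group.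

Again reactant end, transition state, product end of the path: the Wiberg orders (IAO basis, at B3LYP-D3(BJ)/def2-SVP) of the bonds that change: C4-C5 0.02, 0.36, 1.01; C4-C8 0.95, 0.37, 0.01; C2-C8 0.98, 1.28, 1.84; C5-C2 1.79, 1.29, 1.03. The acetyl carbonyl carbon C4 leaves the methylene carbon C8 and arrives at the allene centre, within a ring of four reacting atoms, and at the transition state C4-C8, which breaks, has gone through 62% of its change in bond order, the most among the bonds that form or break, and C4-C5, which forms, through 35%, the least. Over the bonds that form or break (C4-C5 and C4-C8), and not over those that only change their order, the synchronicity at the transition state comes to 0.71; at 1 all of them would have gone through the same share of their change in bond order. C4-C5 and C4-C8 make up 52% and 48% of the stretching of the two forming and breaking bonds in the transition state's imaginary mode (795i cm-1): about even shares. The Wiberg orders of an atom's own changing bonds, summed at the reactant end of the path, then at the transition state, then at the product end: C5 (C4-C5 and C5-C2): 1.81, 1.65, 2.04, with its lowest value at the transition state. For this migration of the acetyl group, the computed path shows a 69.2 kcal/mol barrier in electronic energy above the minimum at the reactant end of the path at ωB97M-V/def2-TZVP//B3LYP-D3(BJ)/def2-SVP in the gas phase.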